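I start with what is drawn. The diene is `[CH2:1]=[CH:2]/[CH:3]=[CH:8]/Br`, and its bromine sits on C8, one end of the four-carbon chain. The other end, C1, is a plain methylene end. The partner is `[CH2:4]=[CH:6]C(=O)OC`. Its methyl ester group sits on C6, and C4 is the unsubstituted end of its double bond.

Now the bonds. C1-C4 forms and C8-C6 forms. C2-C3 rises to a double bond. C1-C2 drops to a single bond, and C3-C8 and C4-C6 drop to single bonds as well. The product `COC(=O)[C@H]1CCC=C[C@@H]1Br` is a six-membered ring with bromine and ester on neighbouring carbons. At the saddle point the reacting atoms form a ring of six, exo, with the ester carbonyl group s-cis to the C4-C6 double bond.

How high is the climb? The forecaster reasoned that bromine feeds some electron density into the diene, and it reasoned that the ester pulls density out of the alkene. It thought that this pairing should bring the barrier under that of the unsubstituted pair. It expected the exo approach to cost something back. For the reaction energy, the forecaster reasoned that two pi bonds would be traded for two sigma bonds. It expected a relaxed ring, and it expected a plainly downhill step.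

I fix my convention: what follows is electronic energy at ωB97M-V/def2-TZVP on geometries from B3LYP-D3(BJ)/def2-SVP in the gas phase wherever nothing else is named, with each barrier counted from the separated molecules. The calculation gives a barrier in electronic energy above the separated molecules at ωB97M-V/def2-TZVP//B3LYP-D3(BJ)/def2-SVP in the gas phase that comes to 16.7 kcal/mol. On the height of the climb, the blind forecast of 18.5 kcal/mol for the barrier in electronic energy above the separated molecules at ωB97M-V/def2-TZVP//B3LYP-D3(BJ)/def2-SVP in the gas phase lies 1.8 kcal/mol over the calculated value and counts as a hit. The blind forecast of -37.0 kcal/mol for the reaction energy in electronic energy between the separate, relaxed molecules of the two sides at ωB97M-V/def2-TZVP//B3LYP-D3(BJ)/def2-SVP in the gas phase lies 11.5 kcal/mol over the calculated value.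

I move through the kinds of energy one at a time. Zero-point energy comes next: going from electronic energy to electronic energy with zero-point energy at B3LYP-D3(BJ)/def2-SVP in the gas phase raises the barrier, counted from the separated molecules, by 1.9 kcal/mol. With thermal terms I arrive at a barrier in enthalpy above the separated molecules at ωB97M-V/def2-TZVP//B3LYP-D3(BJ)/def2-SVP in the gas phase that comes to 17.8 kcal/mol. Then the free energy, and here I find a barrier in free energy (harmonic, 1 atm) above the separated molecules at ωB97M-V/def2-TZVP//B3LYP-D3(BJ)/def2-SVP in the gas phase that comes to 31.9 kcal/mol. With the low modes treated differently, the same saddle point has a barrier in free energy (low modes after Grimme, 1 atm) above the separated molecules at ωB97M-V/def2-TZVP//B3LYP-D3(BJ)/def2-SVP in the gas phase that comes to 32.7 kcal/mol.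

One choice remains. The standard state of a free energy for dissolved species is a fixed concentration of one mole per litre for every species, in place of a fixed gas pressure. On the harmonic side, going from electronic energy to free energy (harmonic, 1 M) at B3LYP-D3(BJ)/def2-SVP in the gas phase raises the barrier, counted from the separated molecules, by 13.3 kcal/mol. My final quote for this saddle point is a barrier in free energy (low modes after Grimme, 1 M) above the separated molecules at ωB97M-V/def2-TZVP//B3LYP-D3(BJ)/def2-SVP in the gas phase that comes to 30.8 kcal/mol.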